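`CO[C:2]1=[C:9](C2CCC2)[CH2:7][C:5](=O)[O:3][CH2:1]1`

How high is the barrier of this step, and is "the barrier" one number or several?

Start with the drawing. The methoxy group sits on C2, and C2 is doubly bonded to C9, which carries the cyclobutyl group. C7 is a methylene between C9 and the carbonyl carbon C5. C5 is bonded to the ring oxygen O3, O3 to the methylene C1, and C1 to C2. The molecule is built on a six-membered ring. The step as drawn runs `CO[C:2]1=[C:9](C2CCC2)[CH2:7][C:5](=O)[O:3][CH2:1]1>>CO[C:2]([C:9](C1CCC1)=[CH2:7])=[CH2:1].O=[C:5]=[O:3]`.

As drawn, from left to right, this step is a retro-hetero-Diels-Alder loss of carbon dioxide from a 3,6-dihydro-2-pyranone to a diene.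

C7-C5 breaks and C1-O3 breaks. C7-C9 rises to a double bond, C2-C1 rises to a double bond, and O3-C5 rises to a double bond, while C9-C2 drops to a single bond.

The forecaster reasoned that this loss of carbon dioxide would demand heavy bond stretching before the saddle point. It reasoned that the carbonyl fragment would be a poor dienophile. It thought that the methoxy group on C2 would ease the step and that the cyclobutyl group on C9 would count for little. The forecaster argued that the stability of carbon dioxide would roughly balance the trade of two sigma bonds for two pi bonds. In electronic energy it expected the products to end above the reactant.

Now we need a convention for the figures. What follows is electronic energy at ωB97M-V/def2-TZVP on geometries from B3LYP-D3(BJ)/def2-SVP in the gas phase wherever nothing else is named, with each barrier counted from the reactant at its lowest located minimum.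

The calculation gives a 43.3 kcal/mol barrier in electronic energy above the reactant at its lowest located minimum at ωB97M-V/def2-TZVP//B3LYP-D3(BJ)/def2-SVP in the gas phase. On the height of this climb, the blind forecast of 42.0 kcal/mol for the barrier in electronic energy above the reactant at its lowest located minimum at ωB97M-V/def2-TZVP//B3LYP-D3(BJ)/def2-SVP in the gas phase was 1.3 kcal/mol too low, which counts as a hit.

Now go through the kinds of energy, one at a time. With zero-point energy included, the same saddle point stands at a 41.3 kcal/mol barrier in electronic energy with zero-point energy above the reactant at its lowest located minimum at ωB97M-V/def2-TZVP//B3LYP-D3(BJ)/def2-SVP in the gas phase.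

The enthalpy of activation is the enthalpy of the saddle point minus that of the reactant, with vibrational and thermal energy counted at both ends.

For this quantity the step has a 41.2 kcal/mol barrier in enthalpy above the reactant at its lowest located minimum at ωB97M-V/def2-TZVP//B3LYP-D3(BJ)/def2-SVP in the gas phase. Going from electronic energy to enthalpy at B3LYP-D3(BJ)/def2-SVP in the gas phase lowers the barrier, counted from the reactant at its lowest located minimum, by 2.1 kcal/mol.

Free energy comes next, with a 42.0 kcal/mol barrier in free energy (harmonic, 1 atm) above the reactant at its lowest located minimum at ωB97M-V/def2-TZVP//B3LYP-D3(BJ)/def2-SVP in the gas phase. A separate treatment of the low modes gives a 41.7 kcal/mol barrier in free energy (low modes after Grimme, 1 atm) above the reactant at its lowest located minimum at ωB97M-V/def2-TZVP//B3LYP-D3(BJ)/def2-SVP in the gas phase. The standard state comes last, with a 42.0 kcal/mol barrier in free energy (harmonic, 1 M) above the reactant at its lowest located minimum at ωB97M-V/def2-TZVP//B3LYP-D3(BJ)/def2-SVP in the gas phase and a 41.7 kcal/mol barrier in free energy (low modes after Grimme, 1 M) above the reactant at its lowest located minimum at ωB97M-V/def2-TZVP//B3LYP-D3(BJ)/def2-SVP in the gas phase.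

From where is the climb counted? The minimum at the reactant end of the path is a starting point of its own, and it carries a 43.3 kcal/mol barrier in electronic energy above the minimum at the reactant end of the path at ωB97M-V/def2-TZVP//B3LYP-D3(BJ)/def2-SVP in the gas phase.

Where does the step lead?

The path ends with a reaction energy of -5.1 kcal/mol in electronic energy between the minima at the two ends of the path at ωB97M-V/def2-TZVP//B3LYP-D3(BJ)/def2-SVP in the gas phase.

The geometry method has a reaction energy of -5.7 kcal/mol in electronic energy between the minima at the two ends of the path at B3LYP-D3(BJ)/def2-SVP in the gas phase.

The products, once apart, show a reaction energy of -2.2 kcal/mol in electronic energy between the separate, relaxed molecules of the two sides at ωB97M-V/def2-TZVP//B3LYP-D3(BJ)/def2-SVP in the gas phase.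

The blind forecast of 4.0 kcal/mol for the reaction energy in electronic energy between the separate, relaxed molecules of the two sides at ωB97M-V/def2-TZVP//B3LYP-D3(BJ)/def2-SVP in the gas phase was 6.2 kcal/mol too high.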